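`C[C:6]#[N+:4][CH2-:2].CCO[C:9]#[CH:3]>>CCO[C:9]1=[CH:3][C:6](C)=[N:4][CH2:2]1`

`C[C:6]#[N+:4][CH2-:2].O=[N+]([O-])c1ccc([C:9]#[CH:3])cc1>>C[C:6]1=[N:4][CH2:2][C:9](c2ccc([N+](=O)[O-])cc2)=[CH:3]1`

Taken from left to right as drawn, each of the two reactions is a 1,3-dipolar cycloaddition of a nitrile ylide to an alkyne.

Both reactions start from one and the same nitrile ylide, `[CH2-][N+]#CC`, and in both its partner is a terminal alkyne, with the hydrogen on C3. In the ethoxy member that partner is `C#COCC`; in the 4-nitrophenyl member it is `C#Cc1ccc([N+](=O)[O-])cc1`. The right-hand side holds one molecule: `CCOC1=CC(C)=NC1` for the ethoxy member and `CC1=NCC(c2ccc([N+](=O)[O-])cc2)=C1` for the 4-nitrophenyl member. That molecule contains a five-membered ring.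

For both members, the right-hand side has two bonds that the left-hand side lacks: C6-C3 forms, and C2-C9 forms. The ring runs through C2, N4, C6, C3 and C9. No bond is gone outright. C3-C9 is a triple bond on the left-hand side and a double bond on the right-hand side. The carbon-nitrogen triple bond of the ylide is a double bond in the ring. The formal charges on N4 and C2 are gone from the right-hand side.

The changed group sits directly on C9, an atom whose bonds change, on both sides of each reaction. In the ethoxy member, the oxygen of the group is bonded to C9, and the ethyl part lies beyond that oxygen. In the 4-nitrophenyl member, a carbon of the benzene ring is bonded to C9, and the nitro group stands at the ring position opposite that carbon. The group is next to C3 on both sides and next to C2 on the right-hand side.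

Right-hand side less left-hand side, taken between the separate, relaxed molecules of the two sides: that is either member's reaction energy; a difference of 1.0 kcal/mol or less is too close to call; above that, the lower reaction energy is the more negative or less positive one; what is compared throughout is the electronic reaction energy in the gas phase; the structures of reactants and products were optimised once, at B3LYP-D3(BJ)/def2-SVP, and both levels use them.

Taken at B3LYP/def2-SVP, the reaction energy is -98.9 kcal/mol in the ethoxy member's case and -88.3 kcal/mol in the 4-nitrophenyl member's; the two differ by 10.6 kcal/mol, with the ethoxy member the lower.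

The ethoxy member's reaction energy at B3LYP-D3(BJ)/def2-SVP amounts to -104.1 kcal/mol, the 4-nitrophenyl member's to -95.0 kcal/mol; the ethoxy member's reaction energy is the lower of the two, by 9.1 kcal/mol.

The 4-nitrophenyl member's reaction energy less the ethoxy member's equals the energy of an exchange on paper, in which the 4-nitrophenyl member's reaction runs forwards and the ethoxy member's backwards.

The step from B3LYP/def2-SVP to B3LYP-D3(BJ)/def2-SVP changes the reaction energy of the ethoxy member by -5.2 kcal/mol and that of the 4-nitrophenyl member by -6.7 kcal/mol; with its sign, the difference is +10.6 kcal/mol before and +9.1 kcal/mol after the change, 1.5 kcal/mol apart.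

Within the class (330 counted pairs from 305 reactions), by size, reaction energies shift by 7.0 kcal/mol in the median and differences change by 0.7 kcal/mol; eight in ten differences change by no more than 1.4 kcal/mol; a lower member can be named at B3LYP/def2-SVP in 218 pairs: at B3LYP-D3(BJ)/def2-SVP the same member is lower in 161, the other in 1, and the call is too close in 56; this pair is one of the pairs counted for the class.

If a further pair from the class is to be judged, take the difference as it stands at B3LYP/def2-SVP and use that value at B3LYP-D3(BJ)/def2-SVP: eight pairs out of ten stay within 1.4 kcal/mol; in 161 of the 218 ranked pairs the lower member stays the same; single reaction energies are shifted at least twice as much, 7.0 kcal/mol against 0.7 kcal/mol in the median; whether either level is right in itself, these counts do not say.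

Carried over unchanged, this pair's difference would be off by 1.5 kcal/mol, outside the 1.4 kcal/mol allowed; at B3LYP/def2-SVP as at B3LYP-D3(BJ)/def2-SVP, the lower reaction energy belongs to the ethoxy member.

How often such an estimate holds was counted on some computed cases of the class; for further cases it may hold less often.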